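Here are the bonds to make and break in `FC(F)(F)c1cc[c:6](=[O:1])[nH:7]c1.[OH2:9]>>FC(F)(F)c1cc[c:6]([OH:1])[n:7]c1.[OH2:9]`: H7-O9 and O1-H9 form, H7-N7 and O9-H9 break. As drawn, from left to right, this step is a tautomerisation by a 1,3-proton shift over one relay molecule. Partner A is `[O:1]=[c:6]1ccc(C(F)(F)F)c[nH:7]1`, which bears O1, H7, C6 and N7, and partner B is `[OH2:9]`, which bears H9 and O9.

Now read the drawing with me. H7 has to travel from N7 to O9, and H9 from O9 to O1. C6 carries O1 and is bonded to N7, and C6-O1 drops to a single bond. And the trifluoromethyl group? It sits on a ring carbon bonded to neither C6 nor N7.

So what do you need to ask? How long are the four bonds at the saddle point, and how far has each come? Do the two hydrogens move in one stage or in two? Take the stages now: the path runs in one stage. Along the path O1-H9 and O9-H9 change together.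

Next, the geometry. The optimised saddle point has 1.16 Å for H7-O9 and 1.29 Å for O1-H9 and 1.36 Å for H7-N7 and 1.16 Å for O9-H9 at the transition state. The two bonds that break start out with H7-N7 measuring 1.03 Å at the reactant end of the path and O9-H9 measuring 0.98 Å.

How far along is that? By bond order is meant the Wiberg bond order in the IAO basis, by charge the IAO charge. On average the four forming and breaking bonds stand at 51% of their change in bond order at the transition state, and this is a central transition state. And the carbon-oxygen bond? The saddle point has C6-O1 with a bond order of 1.31 at the transition state.

Which partner gives electrons? Partner B has given up 0.07 e of charge at the transition state, and partner A has taken up 0.07 e of charge at the transition state. Look at O9, which carries a charge of -0.76 e on O9 at the reactant end of the path and then a charge of -0.65 e on O9 at the transition state.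

How high is the climb? Barriers are counted from the separated molecules; unless something else is named they are given in electronic energy, in a conductor-like polarizable continuum model of water, at B3LYP-D3(BJ)/ma-def2-SVP (with p functions on hydrogen); the geometries were optimised in that medium too. In the calculation, level after level on the same structures (the saddle point and the minima on both sides, from B3LYP-D3(BJ)/ma-def2-SVP (with p functions on hydrogen)), the barrier in electronic energy above the separated molecules in a conductor-like polarizable continuum model of water reads 10.2 kcal/mol at B3LYP-D3(BJ)/ma-def2-SVP (with p functions on hydrogen), 9.8 kcal/mol at M06-2X/def2-TZVP, 11.4 kcal/mol at ωB97M-V/def2-TZVP and 13.4 kcal/mol at ωB97X-D/def2-TZVP.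

And where does the step end? On the product side stands a reaction energy in electronic energy between the separate, relaxed molecules of the two sides at B3LYP-D3(BJ)/ma-def2-SVP (with p functions on hydrogen) in a conductor-like polarizable continuum model of water that comes to 6.9 kcal/mol.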